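Which bonds change in the step `C[O:5][C@@:9](C)(O)[C@H:8](C)[OH:3]>>C[O:5][C@H:8](C)[C:9](C)(O)[OH:3]`, and what barrier does this step have? In the reactant `C[O:5][C@@:9](C)(O)[C@H:8](C)[OH:3]`, C9 bears a methoxy group through O5, a hydroxyl group and a methyl group. Its direct neighbour C8 bears a methyl group, a hydrogen and the hydroxyl group of O3. The bonds that change in this step: two carbon-oxygen bonds form and two carbon-oxygen bonds break; the members of its class, steps that start from one molecule, drawn from two public data sets and recomputed here, share this pattern. In the steps of one class the same bonds change and the same ones share an atom; the members have at most 9 non-hydrogen atoms.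

The reactant holds three oxygen atoms, two on C9 and one on C8, and both carbons are drawn as stereocentres. With a methoxy group and a hydroxyl group on one carbon, C9 is a hemiketal carbon, and C8 is the carbon of a secondary alcohol. The reacting atoms are these two carbons and the oxygen atoms O3 and O5. On C9, the C9-O5 bond breaks and the C9-O3 bond forms. On C8, the C8-O3 bond breaks and the C8-O5 bond forms. O5 is the atom shared by the two bonds C9-O5 and C8-O5, and O3 is the atom shared by C8-O3 and C9-O3. At the saddle point, C8, C9, O3 and O5 form a ring of four atoms. The product `C[O:5][C@H:8](C)[C:9](C)(O)[OH:3]` has the methoxy group on C8, and C9 now bears two hydroxyl groups, which makes it a geminal diol carbon and no stereocentre.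

In this class one molecule passes through the saddle point; level, geometries and harmonic frequencies: B3LYP-D3(BJ)/def2-SVP; an ideal gas, 298.15 K, 1 atm; barriers count from the minimum at the reactant end of the path. Zero-point energy, thermal enthalpy and entropy all change on the way up; the first two changes, and minus the temperature times the third, make the electronic barrier a free energy of activation. The electronic barrier of this step, 78.3 kcal/mol, becomes 73.3 kcal/mol in free energy: the correction amounts to -5.0 kcal/mol. One molecule keeps its translation and nearly all its rotation: the entropy term alone comes to -1.7 kcal/mol. 127 steps counted for the class: a median correction of -3.5 kcal/mol, four in five between -4.9 kcal/mol and -2.6 kcal/mol; this step's correction lies under that range. The rule to carry over: electronic barrier less 3.5 kcal/mol gives the barrier in free energy, within 1.4 kcal/mol for at least four in five counted steps. Here: 78.3 kcal/mol less 3.5 kcal/mol leaves 74.8 kcal/mol, against 73.3 kcal/mol computed: 1.5 kcal/mol apart, outside the margin.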